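Which bonds are made and broken in `COC(=O)[c:6]1[n:8][n:4][cH:3][n:9][n:10]1.CS[C:1]#[CH:11]>>COC(=O)[C@:6]12[N:8]=[N:4][C@H:3]([N:9]=[N:10]1)[C:1](SC)=[CH:11]2`, and what barrier does this step have?

The step drawn here, read from left to right, is a Diels-Alder reaction of an azine with an alkyne.

Two bonds have to be made, C6-C11 and C3-C1, and the drawing marks none as broken outright. The azine is a six-membered ring of two carbon atoms and four nitrogen atoms: C6 is bonded to N8 and N10, C3 to N4 and N9, N8 to N4, and N10 to N9. C6 carries the methyl ester group and C3 carries a hydrogen. In the alkyne, C1 carries the methylthio group through sulfur and C11 carries a hydrogen. C6-N8, C6-N10, N9-C3 and N4-C3 each drop to a single bond, N8-N4 and N10-N9 each rise to a double bond, and the triple bond C11-C1 drops to a double bond. The product is a bicycle with C6 and C3 as bridgeheads, linked by three bridges of two atoms each. The new bridge is C11-C1, which puts a quaternary centre at C6, bearing the ester group, and a carbon neighbour on C3 beside its hydrogen.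

One level throughout, B3LYP-D3(BJ)/def2-SVP, gas phase, geometries and harmonic frequencies included; in this class two molecules meet at the saddle point; each barrier is taken from the separated molecules.

Vibrations keep half a quantum each even at absolute zero: the zero-point energy; its change on the way to the saddle point goes into the barrier.

This step shows 9.4 kcal/mol as electronic barrier and 10.3 kcal/mol with zero-point energy, hence a correction of +0.9 kcal/mol.

Over 182 counted steps of the class: a median correction of +1.1 kcal/mol, +0.8 kcal/mol to +1.5 kcal/mol for four in five; this step's correction lies inside that range.

With 1.1 kcal/mol added, the electronic barrier met the barrier with zero-point energy within 0.4 kcal/mol in at least four of five counted steps; the same serves for a further step of the class.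

On this step the rule predicts 10.5 kcal/mol, the calculation finds 10.3 kcal/mol, 0.2 kcal/mol away, inside the margin.

How often such an estimate holds was counted on some computed cases of the class; for further cases it may hold less often.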